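`c1coc([C@H:2]([F:5])[CH2:8][SiH3:1])c1`

I start with the drawing. C2 carries F5, one hydrogen and the furan ring. C8 sits next to C2, and it carries two hydrogens and Si1, a silyl group with three hydrogens of its own. So fluorine and silicon stand on neighbouring carbons. The reaction as drawn: `c1coc([C@H:2]([F:5])[CH2:8][SiH3:1])c1>>[F:5][SiH3:1].c1coc([CH:2]=[CH2:8])c1`. I read the changes off it. Si1-F5 forms. Si1-C8 breaks. C2-F5 breaks. C8-C2 rises to a double bond. The furan ring stays as it is, and on the right it bears that new double bond. Two molecules leave the step where one came in. The step drawn here, read from left to right, is a four-centre beta-elimination of a 2-substituted ethylsilane.

I write down what one would expect from the structures. The forecaster pictured F5 swinging toward Si1 while C2-F5 and Si1-C8 would stretch. The forecaster reasoned that the cleavage of C2-F5 would be costly, and that the furan ring and the affinity of silicon for fluorine would offset only part of that cost. The forecaster expected C2-F5 to start first and Si1-F5 to form behind it. The transition state should lie around the middle of the path. The forecaster expected a single barrier. It pictured two stages on that barrier's profile, and it thought the Si1-C8 break would complete late.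

I fix those in mind and walk the path from the reactant end. What follows is electronic energy at B3LYP-D3(BJ)/def2-SVP in the gas phase wherever nothing else is named, with each barrier counted from the minimum at the reactant end of the path. The bond orders are of Wiberg's kind, in the IAO basis and the charges are IAO charges. I watch Si1-F5, Si1-C8 and C2-F5. 24% into the stretch of the path in which the bonds change, the electronic energy at B3LYP-D3(BJ)/def2-SVP in the gas phase stands at 17.6 kcal/mol above the minimum at the reactant end of the path; Si1-F5 is 2.09 Å long (bond order 0.17), Si1-C8 is 1.95 Å long (0.81), C2-F5 is 1.63 Å long (0.62).

Where is the top? The transition state lies at 46% of the stretch of the path in which the bonds change. On its position, the blind forecast that the transition state would be central holds: the three forming and breaking bonds have made 48% of their change in bond order at the transition state, on average: by that measure (under 40% early, over 60% late) it is central; where it lies on the way, in per cent of the stretch, is another measure.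

Next, the height. I want it at two levels of theory. The calculation gives a barrier of 26.1 kcal/mol in electronic energy above the minimum at the reactant end of the path at ωB97M-V/def2-TZVP//B3LYP-D3(BJ)/def2-SVP in the gas phase. The path itself has a barrier of 26.7 kcal/mol in electronic energy above the minimum at the reactant end of the path at B3LYP-D3(BJ)/def2-SVP in the gas phase. The blind forecast of 34.0 kcal/mol for the barrier in electronic energy above the minimum at the reactant end of the path at B3LYP-D3(BJ)/def2-SVP in the gas phase was 7.3 kcal/mol too high.

Do C2-F5 and Si1-C8 change together or one after the other? Along the path C2-F5 changes before Si1-C8. The blind forecast that C2-F5 would change before Si1-F5 along the path stays open: the calculation does not settle it. For the shape of the profile, the forecast that the path would run in two stages does not hold: the path has a single stage.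

Then I look at Si1-F5, Si1-C8 and C2-F5 once more. 98% into the stretch of the path in which the bonds change, the electronic energy at B3LYP-D3(BJ)/def2-SVP in the gas phase stands at 2.0 kcal/mol above the minimum at the reactant end of the path; Si1-F5 is 1.65 Å long (bond order 0.67), Si1-C8 is 2.68 Å long (0.09), C2-F5 is 2.44 Å long (0.02). The point at 98% of that stretch is not the path's end: its energy stands 21.0 kcal/mol above the minimum at the product end of the path. The step has a -19.0 kcal/mol reaction energy in electronic energy between the minima at the two ends of the path at B3LYP-D3(BJ)/def2-SVP in the gas phase.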